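`CC[N:9]=[N+:5]=[N-:3].c1coc([C:8]#[CH:7])n1`

What changes in this azide and alkyne ring closure when the oxazol-2-yl group on C8 is replaced by a 2-fluorophenyl group?

One group changes, and nothing else. The alkyne `[CH:7]#[C:8]c1ncco1` carries an oxazol-2-yl group on C8, the alkyne `C#Cc1ccccc1F` carries a 2-fluorophenyl group on that same atom, and the partner in both reactions is the azide `CCN=[N+]=[N-]`. With labels, the oxazol-2-yl reaction is drawn as `CC[N:9]=[N+:5]=[N-:3].c1coc([C:8]#[CH:7])n1>>CC[n:9]1[n:5][n:3][c:8](-c2ncco2)[cH:7]1`, and the 2-fluorophenyl reaction as `CC[N:9]=[N+:5]=[N-:3].Fc1ccccc1[C:8]#[CH:7]>>CC[n:9]1[n:5][n:3][c:8](-c2ccccc2F)[cH:7]1`.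

Look at what the drawings ask for. Two bonds form, N9-C7 and N3-C8, and a five-membered ring closes. N5 stands between N9 and N3 in the azide chain, and it stands between them in the ring as well. In the product, N9 bears the ethyl group and C7 bears a hydrogen. The varied group sits directly on C8, an atom that gains a bond, and C7 is its neighbour.

Three things are open. How high is the barrier with each group? How long are the new bonds at the transition state, and does the bond at C8 differ between the two reactions? Where does each reaction end?

Begin with the energy. Unless the sentence names something else, read every energy as electronic energy at ωB97M-V/def2-TZVP on geometries from B3LYP-D3(BJ)/def2-SVP in the gas phase and every barrier as measured from the separated molecules. With the group swapped, from the oxazol-2-yl member to the 2-fluorophenyl member the barrier in electronic energy above the separated molecules at ωB97M-V/def2-TZVP//B3LYP-D3(BJ)/def2-SVP in the gas phase goes up by 1.5 kcal/mol, from 18.2 kcal/mol to 19.7 kcal/mol.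

Now turn to the transition states. The bond orders are of Wiberg's kind, in the IAO basis, at B3LYP-D3(BJ)/def2-SVP. Where along the path does each saddle point stand? The transition state is early in both members.

The bond to ask about next is the one on the substituted atom, N3-C8. How long is it in each reaction, and how far have the new bonds come? The two members are about the same in the N3-C8 distance, the share of its change in bond order that N9-C7 has made and the share of its change in bond order that N3-C8 has made, all at the transition state.

The remaining new bond is N9-C7, at the neighbouring carbon. The optimised structures have N9-C7 measuring 2.11 Å at the transition state of the oxazol-2-yl member, beside N9-C7 measuring 2.08 Å at the transition state of the 2-fluorophenyl member.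

Within each reaction, the two new bonds can be set side by side. For the oxazol-2-yl group, N3-C8 at the transition state of the oxazol-2-yl member, 2.31 Å, is longer than N9-C7, 2.11 Å. For the 2-fluorophenyl group, N9-C7 at the transition state of the 2-fluorophenyl member, 2.08 Å, is shorter than N3-C8, 2.31 Å.

Where does each path end? In the calculation, the reaction energy in electronic energy between the separate, relaxed molecules of the two sides at ωB97M-V/def2-TZVP//B3LYP-D3(BJ)/def2-SVP in the gas phase for the oxazol-2-yl member, -79.4 kcal/mol, is lower than that for the 2-fluorophenyl member, -78.1 kcal/mol.

The method behind the geometries gives barriers of its own as well: the barrier in electronic energy above the separated molecules at B3LYP-D3(BJ)/def2-SVP in the gas phase for the 2-fluorophenyl member, 14.5 kcal/mol, is higher than that for the oxazol-2-yl member, 13.2 kcal/mol.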